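`C[C:2]([CH3:1])=[CH:6][C-:9](C)[N+:10]#[C:8]c1ccccc1`

You have two methyl groups on C2 and a phenyl group on C8 in this reaction: `C[C:2]([CH3:1])=[CH:6][C-:9](C)[N+:10]#[C:8]c1ccccc1>>C[C:2](=[CH2:1])/[CH:6]=[C:9](C)\[N:10]=[CH:8]\c1ccccc1`. What sits at the reacting atoms? C1 is the carbon of one of those methyl groups and carries H1, while C2 is double-bonded to C6. C8 is the receiving carbon, triply bonded to N10. The step drawn here, read from left to right, is a [1,6] shift of hydrogen from a methyl group, cis to the dipole on the far carbon of the vinyl group, to the nitrile carbon of a C-vinyl nitrile ylide, giving a 2-azatriene.

What is the molecule on the left? It is the ylide, with a formal positive charge on N10 and a formal negative charge on C9. C9 bears a methyl group and is bonded to C6, which carries one hydrogen. What is the molecule on the right? It is the azatriene, an open chain with no formal charges. Which bonds change? H1-C1 breaks, H1 passes to C8, and H1-C8 forms as the new bond. C1-C2 rises to a double bond, C6-C9 rises to a double bond, and C2-C6 drops to a single bond. Between N10 and C8 the drawing goes from triple to double. On the product side, C8 carries the former H1 beside its phenyl group, and C1 is a methylene end on C2.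

The energies are electronic, in the gas phase; one set of geometries, optimised at B3LYP-D3(BJ)/def2-SVP, serves both levels; each reaction energy is taken between the reactant and the product, each at its lowest located minimum. This step's reaction energy reads -25.1 kcal/mol at B3LYP-D3(BJ)/def2-SVP and -27.0 kcal/mol at ωB97M-V/def2-TZVP: the reaction energy shifts by -1.9 kcal/mol. Over 166 counted steps of this class, the shift has its median at -4.0 kcal/mol; -5.5 kcal/mol to -2.6 kcal/mol holds eight of ten; among those counted, this step lies over that span. For a further step of this class, its reaction energy at B3LYP-D3(BJ)/def2-SVP less 4.0 kcal/mol stands for the one at ωB97M-V/def2-TZVP, give or take 1.5 kcal/mol, that span's farthest reach from its median; the margin tells how well the one level can stand in for the other in this class, not how accurate either is. Worked on this step, -25.1 kcal/mol less 4.0 kcal/mol makes -29.1 kcal/mol, where ωB97M-V/def2-TZVP gives -27.0 kcal/mol, a gap of 2.1 kcal/mol, outside the margin; if the 4.0 kcal/mol is left out, the gap comes to 1.9 kcal/mol, which is less: this step fares better without the rule.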